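`c1ccc([C:1]([CH:3]=[CH2:9])=[CH2:4])cc1.C=C[CH:8]=[O:7]`

Phenyl group on C1: that's the one substituent on the diene, `c1ccc([C:1]([CH:3]=[CH2:9])=[CH2:4])cc1`. The four-carbon chain runs C4, C1, C3, C9. C1 is an inner carbon and carries the phenyl ring directly, with C4 as the methylene end right next to it. The other inner carbon, C3, bears a hydrogen, and C9 is the methylene end on that side. Both ends of the chain are bare methylenes, and C3 stands between the phenyl-bearing carbon and C9.

The other molecule is acrolein, `C=C[CH:8]=[O:7]`, an aldehyde. Its carbon C8 bears a hydrogen, the oxygen O7 and a vinyl group, which puts the vinyl group directly on a reacting atom. Its carbon-carbon double bond stays as it is through the whole reaction.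

The reaction as drawn, in one step: `c1ccc([C:1]([CH:3]=[CH2:9])=[CH2:4])cc1.C=C[CH:8]=[O:7]>>C=C[C@@H:8]1[CH2:9][CH:3]=[C:1](c2ccccc2)[CH2:4][O:7]1`. C9-C8 forms, joining the methylene end on the C3 side to the aldehyde carbon. C4-O7 forms, joining the methylene end beside the phenyl-bearing carbon to the oxygen. In the same step C8-O7 drops to a single bond, C9-C3 drops to a single bond, C1-C4 drops to a single bond, and C3-C1 rises to a double bond. The reacting atoms form a ring of six atoms at the transition state, and the approach is endo.

The product is the dihydropyran `C=C[C@@H:8]1[CH2:9][CH:3]=[C:1](c2ccccc2)[CH2:4][O:7]1`. Going round its ring of six atoms: O7, C8, C9, C3, C1, C4, and back to O7. The vinyl group ends up on C8, a stereocentre bonded to O7, C9 and a hydrogen. The phenyl group stays on C1, which now shares the ring double bond with C3. C4 and C9 are the two ring methylenes, C4 attached to O7 and C9 attached to C8.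

For this reaction's class there is a card, counted over 30 reactions that we computed ourselves; as drawn, each is a hetero-Diels-Alder reaction of a diene with a heterodienophile, and each has a path that joins its two ends; all of them are computed here along the path that takes the endo approach, and pair a 2-substituted open-chain diene with an aliphatic aldehyde; the card was counted without this reaction, of which the same holds. At ωB97M-V/def2-TZVP//B3LYP-D3(BJ)/def2-SVP in the gas phase, all energies are electronic; a barrier counts from the separated molecules. From 19.1 kcal/mol to 29.4 kcal/mol run the middle eight tenths of the card's barriers; their median, 27.0 kcal/mol, is what the card estimates for this reaction. Tried on its own members, each left out in turn, the median of the others misses the calculated barrier by 2.6 kcal/mol on the mean; 60% of these estimates lie within two kcal/mol. This reaction's barrier from the calculation itself is 26.3 kcal/mol. This barrier lies inside the span in which eight of ten of the card's barriers lie. The estimate is 0.7 kcal/mol too high; this miss is smaller than the card's mean error, 2.6 kcal/mol. At the saddle point, C9-C8: between 2.03 Å and 2.10 Å in eight of ten of the card's reactions, 2.06 Å in their median, which is the estimate, 2.13 Å in the calculation, 0.07 Å apart; C4-O7: between 1.95 Å and 2.04 Å in eight of ten of the card's reactions, 2.00 Å in their median, which is the estimate, 1.93 Å in the calculation, 0.07 Å apart. Of the two forming bonds, estimate and calculation have the same one as the longer: C9-C8. By how far its bonds have changed, this is a central transition state.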